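Start at the reactant end of the path, before any bond has begun to change. The step as drawn runs `C[Si](C)(C)O[CH2:5][CH2:9][S@@:2](C)=[O:8]>>C[S:2][OH:8].C[Si](C)(C)O[CH:5]=[CH2:9]`. As drawn, from left to right, this step is a sulfoxide syn elimination.

One molecule goes in, and with its labels it is `C[Si](C)(C)O[CH2:5][CH2:9][S@@:2](C)=[O:8]`. Reading it along the chain helps. S2 is the sulfoxide sulfur, and it has three neighbours: a methyl group, the oxygen O8 and the methylene carbon C9. The stereo mark in the drawing stands on S2, the one stereocentre of the molecule. C9 is joined to S2 and to C5 and carries two hydrogens. C5 also carries two hydrogens, and H5 is one of them. Its remaining neighbour is an ether oxygen, which goes on to a silicon atom with three methyl groups. The molecule is therefore a trimethylsilyl ether at one end of a two-carbon chain and a methyl sulfoxide at the other. As drawn, it has no ring and no formal charge.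

Now the bonds. One bond forms: H5-O8. Two bonds break: H5-C5 and C9-S2. C5-C9 rises to a double bond, and S2-O8 drops to a single bond. S2 and O8 stay joined from end to end of the step, and O8 ends up carrying the former H5. The hydrogen that moves starts on C5, the carbon next but one to sulfur, and it ends on the oxygen that sulfur carries.

One molecule gives two. The sulfur-containing product is `C[S:2][OH:8]`, methanesulfenic acid: the methyl group on S2, S2 on O8, and O8 on H5. The other product is `[CH2:9]=[CH:5]O[Si](C)(C)C`, a trimethylsilyl vinyl ether. In it, C9 is a terminal methylene with its two hydrogens, and C5 has one hydrogen left beside the ether oxygen. The silicon, its three methyl groups and the ether oxygen stay attached to C5 as they were, and none of their bonds is on the list of changes.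

To sum up what the reacting atoms bear as drawn: S2 has the methyl group, O8 has nothing beyond S2, C9 has two hydrogens, and C5 has the trimethylsilyl ether oxygen and a second hydrogen beside H5.

A bond's progress is the share made of its change in Wiberg bond order from end to end of the path; the energies, electronic, in the gas phase, at B3LYP-D3(BJ)/def2-SVP, count from the minimum at the reactant end of the path. 27.3 kcal/mol up to the saddle point, -0.1 kcal/mol from end to end of the path. At the saddle point H5-O8 measures 1.30 Å (bond order 0.39), H5-C5 measures 1.32 Å (bond order 0.48) and C9-S2 measures 2.46 Å (bond order 0.39). At the saddle point the three forming and breaking bonds have come 50% of their way on the mean; its class, 34 steps computed alike, has a median of 50%, with eight of ten from 49% to 52%: this step lies at that median. Halved at the median of their reaction energies, +1.1 kcal/mol, these steps show a median of 50% at the saddle points of the half with the lower reaction energies and of 51% in the other half: within a point of each other: in this class the two halves do not part; this step is of the half with the lower reaction energies. Beside two other classes computed alike, from the most downhill on, each with its median reaction energy and the median of how far the bonds have come at its saddle points: an oxidation of a sulfide or thiophene at sulfur by a peracid, 74 steps: -41.7 kcal/mol, 26%; a 1,3-dipolar cycloaddition of a nitrone to an imine, 39 steps: -12.6 kcal/mol, 44%; this step's class, 34 steps: +1.1 kcal/mol, 50%. Within 2 points of the median of this step's class: there lie eight of ten or more of its steps, and so much a next step of the class has to allow for. A basis as small as def2-SVP describes oxidised sulfur poorly. On the same geometries the more reliable ωB97M-V/def2-TZVP gives this step a barrier of 40.1 kcal/mol and a reaction energy of +9.9 kcal/mol. In electronic energy the step is therefore uphill, not downhill. At ωB97M-V/def2-TZVP the median reaction energy for this step's class would be about +10 kcal/mol in place of +1.1 kcal/mol. At ωB97M-V/def2-TZVP the median reaction energy for the oxidation of a sulfide or thiophene at sulfur by a peracid would be about -52 kcal/mol in place of -41.7 kcal/mol.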